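I start with what the forecaster could see. It had the two drawn molecules, the product, the list of bonds that change, and the method. It had no energy, no length, no bond order. Let me fix the names: partner A is `[N-:1]=[N+:3]=[N:5]c1cccc(F)c1`, which bears N1, N3 and N5, and partner B is `[CH2:9]=[C:7](C)C`, which bears C7 and C9. The product is `C[C:7]1(C)[CH2:9][N:5](c2cccc(F)c2)[N:3]=[N:1]1`, a five-membered ring. I read the changes off the drawing. N5-C9 forms. N1-C7 forms. N5 carries the fluorinated aryl ring. C7 carries two methyl groups, and C9 is the methylene end.

Now the forecaster's line of thought. The forecaster pictured one transition state in which both new bonds close the ring. It reasoned that the cost should come from bending the azide and pyramidalizing the alkene carbons. The forecaster judged both partners to be only mildly biased electronically, so it expected a barrier of the kind usual for an unactivated pairing. On the lengths, the forecaster argued that bond formation at the carbon with two methyl groups would be costly. It thought that this carbon would also carry developing positive character best. The forecaster concluded that N1-C7 should be the longer contact and that N5-C9 should be the shorter one. With one bond thought to be further on than the other, the forecaster expected a central transition state.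

I move on to the calculation, geometry first. At the methylene end, the optimised saddle point has an N5-C9 distance of 2.18 Å at the transition state. For that contact, the forecast of 2.15 Å for N5-C9 was 0.03 Å too short, which counts as a hit. I commit to that and go to the other end. There I find an N1-C7 distance of 2.15 Å. The forecast of 2.40 Å for N1-C7 was 0.25 Å too long.

Next question: how far have the bonds come? One convention is needed: charges are IAO charges and bond orders are Wiberg bond orders in the IAO basis, at B3LYP-D3(BJ)/def2-SVP. With it, the bond order of N5-C9 at the transition state, 0.31, and that of N1-C7, 0.34, are about the same. In terms of progress, on average the two forming bonds stand at 34% of their change in bond order at the transition state. The same saddle point has a synchronicity of 0.95 at the transition state. As to where the saddle point lies along the path, the blind forecast that the transition state would be central does not hold: this is an early transition state.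

Now the frontier orbitals, briefly. Between the partners, the gap from the HOMO of partner B to the LUMO of partner A at B3LYP-D3(BJ)/def2-SVP, 5.4 eV, is smaller than the gap from the HOMO of partner A to the LUMO of partner B at B3LYP-D3(BJ)/def2-SVP, 7.1 eV.

Last question: how high is the climb? I set the convention once: barriers are counted from the separated molecules; unless something else is named they are given in electronic energy, in the gas phase, at ωB97M-V/def2-TZVP//B3LYP-D3(BJ)/def2-SVP. The product side comes with a reaction energy in electronic energy between the separate, relaxed molecules of the two sides at ωB97M-V/def2-TZVP//B3LYP-D3(BJ)/def2-SVP in the gas phase that comes to -32.2 kcal/mol. I check the medium too: going from the gas phase to a conductor-like polarizable continuum model of acetonitrile at B3LYP-D3(BJ)/def2-SVP, in electronic energy, raises the barrier, counted from the separated molecules, by 1.1 kcal/mol. Then the height itself, which comes out as a 21.3 kcal/mol barrier in electronic energy above the separated molecules at ωB97M-V/def2-TZVP//B3LYP-D3(BJ)/def2-SVP in the gas phase. On this height, the blind forecast of 19.0 kcal/mol for the barrier in electronic energy above the separated molecules at ωB97M-V/def2-TZVP//B3LYP-D3(BJ)/def2-SVP in the gas phase was 2.3 kcal/mol too low.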